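What happens to the atoms in this step, `O=[CH:1][CH3:4].CC(C)(N)[CH:3]=[CH2:5]>>O=[C:1]=[CH2:4].CC(C)(N)[CH2:3][CH3:5]`?

The steps of one class all share one pattern of changing bonds between the same elements; in this step two carbon-hydrogen bonds form, two carbon-hydrogen bonds break, a carbon-carbon single bond becomes a double bond and a carbon-carbon double bond becomes a single bond; the members are steps that start from two molecules, taken from a public data set and computed anew. The class takes in which changing bonds share an atom and leaves out all else in a structure; in size the members go up to 10 non-hydrogen atoms.

Start with what sits on the reacting atoms. The aldehyde `[CH3:4][CH:1]=O` has its carbonyl carbon at C1, double-bonded to oxygen, and C1 bears H1 and the methyl carbon C4. H4 is one of the three hydrogens on C4. The alkene `[CH2:5]=[CH:3]C(C)(C)N` ends in a methylene carbon, C5. Its other alkene carbon, C3, bears one hydrogen and a carbon that carries two methyl groups and an amino group, and that places the amino group one carbon away from C3.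

Both transferred hydrogens come from the aldehyde and both land on the alkene. H1 crosses from C1 to C3: C1-H1 breaks and C3-H1 forms. H4 crosses from C4 to C5: C4-H4 breaks and C5-H4 forms. In the same step C4-C1 rises to a double bond and C3-C5 drops to a single bond. At the saddle point the reacting atoms form a ring of six atoms.

The products are the ketene `[CH2:4]=[C:1]=O`, in which C1 is double-bonded to both oxygen and C4, and the saturated amine `[CH3:5][CH2:3]C(C)(C)N`, in which C5 is a methyl carbon and C3 a methylene carbon.

B3LYP-D3(BJ)/def2-SVP for energies, geometries and harmonic frequencies alike, ideal gases at 298.15 K and 1 atm each; in this class two molecules meet at the saddle point, and barriers count from the separated molecules. Zero-point energy, thermal enthalpy and entropy all change on the way up; the first two changes, and minus the temperature times the third, make the electronic barrier a free energy of activation. In free energy the barrier of this step reads 58.5 kcal/mol, in electronic energy 49.8 kcal/mol: they differ by the correction, +8.7 kcal/mol. The entropy term alone comes to +12.8 kcal/mol: at the saddle point two molecules move as one unit, and free motion has turned into vibration. Over 74 counted steps of the class: a median correction of +8.1 kcal/mol, +7.2 kcal/mol to +9.0 kcal/mol for four in five; this step's correction lies inside that range. For a further step of the class: its electronic barrier plus 8.1 kcal/mol, margin 0.9 kcal/mol: enough in at least four of five counted steps. Here: 57.9 kcal/mol by the sum, 58.5 kcal/mol by the calculation: 0.6 kcal/mol apart, inside the margin. On the same geometries the more reliable ωB97M-V/def2-TZVP gives this step an electronic barrier of 60.1 kcal/mol.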